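Notes to self on a four-centre methyl transfer. What the forecaster could see: the two reactants `C[C:8](N)=[O:1]` and `C[N:2](C)[CH3:6]`, the product `C[C@@:8](N)([O:1][CH3:6])[N:2](C)C`, the list of bonds that change, and the level and medium of the calculation. What stayed hidden from it: every number, meaning any energy, any length and any bond order.

Reading the drawn structures myself. N2-C8 forms and C6-O1 forms, while C6-N2 breaks. C8-O1 is drawn double in the reactant and drops to a single bond in the product. The reacting atoms N2, C6, O1 and C8 make a ring of four atoms at the transition state. The product is one molecule, and in it C8 carries a methyl group, an amino group, the methoxy oxygen O1 and the dimethylamino nitrogen N2.

Now the forecast. The forecaster reasoned that a methyl carbon handed over inside so small a ring could not line up the bond it leaves with the bond it makes. It reasoned that this alone should make the step costly. The forecaster argued that the amino group on C8 shares its lone pair with the carbonyl group, so that C8 should be a poor target for a second nitrogen. The forecaster thought that a neutral amine should grip its methyl group tightly, since nothing draws electron density off N2. To the forecaster the carbonyl oxygen was only a middling partner for attack on carbon. From these points it expected a high barrier. The forecaster judged that the product should be less stable than the reactants, since the stabilisation of the amide would be gone, and it expected this to push the transition state toward the product side. On geometry, it expected C6-N2 to be strongly stretched at the transition state. It expected N2-C8 to be developed there but not yet at the length of a finished bond, with C8 pyramidalised.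

Next, what the calculation gives, geometry before energy. The saddle point shows N2-C8 at 1.53 Å and C6-O1 at 2.10 Å and C6-N2 at 2.11 Å at the transition state. For the electronic side I need a convention: the bond orders are of Wiberg's kind, in the IAO basis and the charges are IAO charges, at B3LYP-D3(BJ)/def2-SVP on the data set's geometries. On the new bond at nitrogen: N2-C8 stands at 86% of its change in bond order at the transition state. On the methyl carbon's two bonds: C6-O1 stands at 44% of its change in bond order, and C6-N2 stands at 57% of its change in bond order. Comparing the two forming bonds: the bond order of C6-O1 at the transition state, 0.43, is smaller than that of N2-C8, 0.85. The carbonyl bond comes out with a bond order of 1.13 for C8-O1 at the transition state. Averaged over the set: the three forming and breaking bonds have made 62% of their change in bond order on average. The calculation also gives a synchronicity of 0.81 at the transition state.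

The energies need their convention too: unless something else is named, an energy here is an electronic energy at B3LYP-D3/TZVP in the gas phase, and a barrier is counted from the separate reactants, each as the data set optimised it on its own. The saddle point and the energies, at B3LYP-D3/TZVP, come from the RGD1 data set, which assigned the saddle point to this reaction with a trained classifier and reports no path followed from it at a DFT level; ours, on the data set's geometries, are the bond orders and charges, at B3LYP-D3(BJ)/def2-SVP. The calculation gives a barrier in electronic energy at B3LYP-D3/TZVP in the gas phase (above the separate reactants, each as the data set optimised it on its own) that comes to 75.9 kcal/mol. Between the two sides it gives a reaction energy of 13.7 kcal/mol in electronic energy at B3LYP-D3/TZVP in the gas phase (between the molecules of the two sides, each as the data set optimised it on its own). For the way back it gives a reverse barrier of 62.2 kcal/mol in electronic energy at B3LYP-D3/TZVP in the gas phase (above the product as the data set optimised it on its own).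

Verdicts, item by item. On the barrier: the blind forecast of 52.0 kcal/mol for the barrier in electronic energy at B3LYP-D3/TZVP in the gas phase (above the separate reactants, each as the data set optimised it on its own) lies 23.9 kcal/mol under the calculated value. On the bond from nitrogen to the amide carbon: the blind forecast of 1.95 Å for N2-C8 at the transition state is 0.42 Å longer than the calculated value. On the breaking bond of the methyl group: the forecast of 2.10 Å for C6-N2 is 0.01 Å shorter than the calculated value and counts as a hit. On the position of the saddle point: the blind forecast that the transition state would be late holds: the saddle point is late.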